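Question: for the step `C[C:9](=O)[NH:1][CH2:6]C>>[H]/[N:1]=[CH:6]/C.C[CH:9]=O`, which bonds change, and how far is its barrier corrected? The ring of atoms in which the bonds change is made up of C9, N1, C6 and H6, four atoms at the saddle point. In this step a carbon-hydrogen bond forms, a carbon-hydrogen bond breaks, a carbon-nitrogen bond breaks and a carbon-nitrogen single bond becomes a double bond; the steps of its class, steps that start from one molecule, taken from two public data sets and computed anew, all share this pattern of bonds between the same elements. The sorting looks at the changing bonds and at which of them share an atom, at nothing beyond in the molecule; the members hold up to 10 non-hydrogen atoms.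

The reactant `C[CH2:6][NH:1][C:9](C)=O` is a secondary amide. C9 is its carbonyl carbon, bearing the oxygen and a methyl group, and N1 is the amide nitrogen, bearing one hydrogen. C6 is the methylene carbon of the ethyl group on N1: it bears a methyl group, H6 and a second hydrogen. The C6-H6 bond breaks and the C9-H6 bond forms. The amide bond N1-C9 breaks, and this cuts the molecule in two. C6-N1 rises to a double bond. The products are the aldehyde `C[CH:9]=O`, whose C9 now bears the former H6 in place of N1, and the imine `[H]/[N:1]=[CH:6]/C`, whose N1 bears one hydrogen and whose C6 bears one hydrogen and the methyl group.

The two barriers are taken from the minimum at the reactant end of the path; one level serves throughout, B3LYP-D3(BJ)/def2-SVP in the gas phase, for geometries and harmonic frequencies too; in this class one molecule passes through the saddle point. Vibrations keep half a quantum each even at absolute zero: the zero-point energy; its change on the way to the saddle point goes into the barrier. This step's barrier: 87.7 kcal/mol in electronic energy, 84.0 kcal/mol with zero-point energy; the correction is -3.7 kcal/mol. In the 83 steps counted for this class the median correction is -4.1 kcal/mol, four in five from -5.1 kcal/mol to -3.6 kcal/mol; this step's correction lies inside that range. An estimate for a further step of the class: its electronic barrier with 4.1 kcal/mol taken off, give or take 1.0 kcal/mol; at least four counted steps in five bear that out. On this step the rule predicts 83.6 kcal/mol, the calculation finds 84.0 kcal/mol, 0.4 kcal/mol away, inside the margin.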